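How far along its path does the saddle point lie when this aryl-substituted cyclobutene opens, and does this step go with others of its class?

Begin at the reactant end of the path, before any bond has started to change, and read the whole step as drawn: `Fc1cccc([C:5]2=[CH:1][CH2:6][CH2:3]2)c1>>Fc1cccc([C:5]([CH:1]=[CH2:6])=[CH2:3])c1`. As drawn, from left to right, this step is an electrocyclic ring opening of a cyclobutene.

Take the reactant alone, `Fc1cccc([C:5]2=[CH:1][CH2:6][CH2:3]2)c1`. Its ring holds four carbon atoms, C5, C1, C6 and C3, joined in that order and closed by the bond from C3 back to C5. C5 and C1 carry the double bond of the ring. C6 and C3 are its two methylene carbons, each with two hydrogens and no other group. C1 carries one hydrogen. C5 carries the aryl group, a benzene ring with one fluorine in the meta position relative to the carbon joined to C5.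

Now walk around the ring and ask what each bond has to do. C6-C3, the single bond between the two methylene carbons, breaks, and this opens the ring. C6-C1 is a single bond in the reactant and rises to a double bond. C5-C3 is also a single bond there and rises to a double bond. C1-C5, the double bond of the reactant, drops to a single bond. No bond forms between atoms that were unbonded in the reactant: the other three bonds keep their atoms and change their order.

At the product end stands `Fc1cccc([C:5]([CH:1]=[CH2:6])=[CH2:3])c1`, a diene whose open chain runs C3, C5, C1, C6, with a double bond at each end of the chain. C3 and C6 are now methylene ends. C1 still carries its one hydrogen, and C5 still carries the aryl group, on an inner carbon of the diene.

Of the four reacting carbons, C5 alone bears a group other than hydrogen. That group stands next to C1 and C3, the two atoms bonded to C5. The fluorine stands on the benzene ring, away from the reacting atoms.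

Four bonds change in this step. What remains to ask is how far along that change the saddle point stands, and how high it stands over the reactant.

How far a bond has come means the share that it has made of its change in Wiberg bond order between the path's two ends; energies are electronic, at B3LYP-D3(BJ)/def2-SVP, in the gas phase, counted from the minimum at the reactant end of the path. This step's barrier is 35.5 kcal/mol and its reaction energy -4.3 kcal/mol. At the saddle point C6-C3 measures 2.15 Å (bond order 0.61). 42%: so far the breaking bond has come at the saddle point; over 210 steps of the class, computed alike, the median is 45%, and the middle eight tenths run from 41% to 49%: this step lies at the lower edge of that span, within a point of its end. Halved at the median of their reaction energies, -9.5 kcal/mol, these steps show a median of 46% at the saddle points of the more downhill half and of 43% in the other half: 3 points apart, the more downhill half the further along, but step by step no tie bears it out (a correlation of +0.08 between reaction energy and progress): in this class the two halves do not part clearly; this step is of the less downhill half. Three classes, computed alike and ordered by their median reaction energies, each with that median and, behind it, the median of how far the bonds have come at its saddle points: a 1,3-dipolar cycloaddition of a nitrile sulfide to an alkyne, 205 steps: -75.4 kcal/mol, 18%; a transfer of two hydrogens from formic acid to a carbonyl group, drawn as one step, 66 steps: -17.7 kcal/mol, 42%; this step's class, 210 steps: -9.5 kcal/mol, 45%. Within 4 points of the median of this step's class: there lie eight of ten or more of its steps, and so much a next step of the class has to allow for.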